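Question: for the step `C[C:9](=O)[NH:7][C:4](=O)[C@H:8](N)O>>C[C:9](=O)[C@H:8](N)O.O=[C:4]=[NH:7]`, which bonds change, what does the saddle point look like, and how high is the barrier?

Read the reactant `C[C:9](=O)[NH:7][C:4](=O)[C@H:8](N)O` as drawn. The nitrogen N7 carries one hydrogen and sits between two carbonyl carbons. C9 bears a methyl group and its oxygen. C4 bears its oxygen and the stereocentre C8, which holds an amino group, a hydroxyl group and a hydrogen. In the products C8 is bonded to C9, giving `C[C:9](=O)[C@H:8](N)O`, while C4 and N7 make up `[NH:7]=[C:4]=O`. So C8-C9 forms, C8-C4 breaks and N7-C9 breaks. The reacting atoms C8, C4, N7 and C9 form a ring of four atoms at the transition state.

The forecaster reasoned that two sigma bonds breaking and one forming in a four-centre arrangement, with no hydrogen transfer to ease it, should cost a great deal. It reasoned that the amino and hydroxyl groups on C8 would stabilise positive or radical character as C8 leaves C4, that C9 would act as an electrophilic carbon, and that the departing fragment would gain stabilisation as a cumulene. The forecaster thought these features should take something off the barrier. The forecaster argued that C8 would have to detach from C4 before it could reach C9, because the two carbons were thought to lie well apart in the reactant. It expected the groups on C8 to let C8-C4 stretch easily. The forecaster concluded that C8-C4 would be further along than C8-C9 at the saddle point.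

The energies are electronic energies at B3LYP-D3/TZVP in the gas phase, each side as the set optimised it, each molecule on its own: the energies and the saddle point come from the RGD1 data set, which assigned the saddle point to this reaction with a trained classifier and reports no path followed from it at a DFT level. Ours are the bond orders (Wiberg, IAO basis) and the IAO charges, at B3LYP-D3(BJ)/def2-SVP on the set's geometries.

The optimised saddle point has lengths of 2.06 Å for C8-C9 and 2.30 Å for C8-C4 and 1.57 Å for N7-C9 at the transition state. For the forming bond, the forecast of 2.00 Å for C8-C9 is 0.06 Å shorter than the calculated value and counts as a hit. The forecast of 2.10 Å for C8-C4 is 0.20 Å shorter than the calculated value. The bond orders tell how far each bond has come: C8-C9 has made 47% of its change in bond order, and C8-C4 has made 77% of its change in bond order. On the third bond, N7-C9 has made 34% of its change in bond order. Between the two breaking bonds, at the transition state, C8-C4 is further along than N7-C9. Concerning the migrating carbon's two bonds, the blind forecast that C8-C4 would be further along than C8-C9 at the transition state has the numbers leaning in its favour: they put C8-C4 ahead, though not by enough on every measure for a firm call. Seen as a whole, this is a central transition state.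

Now the energies. The calculation finds a barrier above the reactant that comes to 87.4 kcal/mol. On this height, the blind forecast of 85.0 kcal/mol for the barrier lies 2.4 kcal/mol under the calculated value. Comparing the two sides yields a 24.5 kcal/mol reaction energy. The way back has a 62.9 kcal/mol reverse barrier above the separate products.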